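I start with the drawing: `[CH:8]#[N+:1][CH2-:5].c1cncc(C[C:6]#[CH:4])c1>>c1cncc(C[C:6]2=[CH:4][CH2:5][N:1]=[CH:8]2)c1`. The first partner is `[CH:8]#[N+:1][CH2-:5]`. C8 carries one hydrogen and a triple bond to N1. N1 bears the formal plus charge. C5 sits next to N1, as a methylene end with the formal minus charge. So the two reacting ends of this partner are C8 and C5, with N1 between them. The second partner is `[CH:4]#[C:6]Cc1cccnc1`. Its triple bond joins C4 and C6. C4 is the terminal carbon and carries one hydrogen. C6 carries a methylene group, and that methylene links it to a pyridine ring. One ring carbon stands between the ring nitrogen and the carbon that holds the methylene. As drawn, from left to right, this step is a 1,3-dipolar cycloaddition of a nitrile ylide to an alkyne.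

Now I pair the atoms. Two bonds form: C8-C6 and C5-C4. C6-C4 is drawn triple on the left and double on the right. The product is `[CH:8]1=[N:1][CH2:5][CH:4]=[C:6]1Cc1cccnc1`. In it, N1 is doubly bonded to C8 and singly bonded to C5. The formal charges are gone. The drawn product holds a five-membered ring. The pyridine nitrogen gains no new bond.

That is what the drawing gives me. Now I need the path, and two conventions to read it by. The setting, unless another is named: electronic energy, B3LYP-D3(BJ)/def2-SVP, the gas phase, with a barrier measured from the complex of the two partners. The charges are IAO charges and the bond orders are of Wiberg's kind, in the IAO basis.

I follow the path from the reactant end. Where does the transition state lie? The transition state comes at 27% of the stretch of the path in which the bonds change. I look at the pairs C8 with C6 and C5 with C4. Once 27% of the stretch of the path in which the bonds change lies behind, the electronic energy at B3LYP-D3(BJ)/def2-SVP in the gas phase has come to 11.8 kcal/mol above the complex of the two partners; C8-C6 measures 2.44 Å (bond order 0.21), C5-C4 measures 2.45 Å (0.22). How high is the climb? The calculation gives a barrier of 11.8 kcal/mol at B3LYP-D3(BJ)/def2-SVP in the gas phase, in electronic energy, above the complex of the two partners. Right beside it stands a barrier of 12.7 kcal/mol at ωB97M-V/def2-TZVP//B3LYP-D3(BJ)/def2-SVP in the gas phase, in electronic energy, above the complex of the two partners.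

How far have the forming bonds come at the transition state? At the transition state the two forming bonds stand, on average, at 20% of their change in bond order; under 40% counts as early and over 60% as late, so it is early; the per cent of the stretch measures something else, the place on the way. Do C8-C6 and C5-C4 change together, or one after the other? Along the path C5-C4 and C8-C6 change together. Where along the stretch does each new bond reach the midpoint of its change? C8-C6 reaches half of its change at 51% of the stretch of the path in which the bonds change, and C5-C4 reaches half of its change at 47% of that stretch.

I go on along the path and look again at C8 with C6 and C5 with C4. Once 98% of the stretch of the path in which the bonds change lies behind, the electronic energy at B3LYP-D3(BJ)/def2-SVP in the gas phase has come to 74.5 kcal/mol below the complex of the two partners; C8-C6 measures 1.59 Å (bond order 1.01), C5-C4 measures 1.65 Å (0.98). The point at 98% of that stretch is not the path's end: its energy stands 12.1 kcal/mol above the minimum at the product end of the path. The whole step carries a reaction energy of -86.6 kcal/mol at B3LYP-D3(BJ)/def2-SVP in the gas phase, in electronic energy, between the minima at the two ends of the path.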